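In `C=CC[N:3]=[N+:7]=[N-:9].FC[C:1]#[CH:4]>>C=CC[n:3]1[n:7][n:9][cH:4][c:1]1CF`, two bonds have to be made, N3-C1 and N9-C4, and no bond is drawn as broken outright. The azide `C=CC[N:3]=[N+:7]=[N-:9]` brings N3, N7 and N9, and `[CH:4]#[C:1]CF` brings C1 and C4. N3 keeps the allyl group and C1 keeps the fluoromethyl group, and these two atoms become neighbours in the product `C=CCn1nncc1CF`. That product holds a ring of five atoms. As drawn, from left to right, this step is a 1,3-dipolar cycloaddition of an azide to an alkyne.

At the saddle point the reacting atoms form a ring of five atoms. The saddle point and the minima on both sides were optimised at B3LYP-D3(BJ)/def2-SVP, and every other level here is a single point on those geometries. How high does the saddle point stand above the separated molecules, and how far does that number differ from level to level? The level is B3LYP-D3(BJ)/def2-SVP in the gas phase, the energies are given in electronic energy and a barrier is counted from the separated molecules, unless something else is named.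

The question for each of the other levels is what going to it does to the barrier. Start with the level whose name opens like that of the geometry's own. With B3LYP-D3(BJ)/def2-SVP as the reference, B3LYP/6-31G(d)//B3LYP-D3(BJ)/def2-SVP gives a barrier, counted from the separated molecules, that is 5.6 kcal/mol higher, in electronic energy in the gas phase.

Next stands a pair of levels with one functional and two basis sets. With B3LYP-D3(BJ)/def2-SVP as the reference, ωB97X-D/def2-SVP//B3LYP-D3(BJ)/def2-SVP gives a barrier, counted from the separated molecules, that is 3.7 kcal/mol higher, in electronic energy in the gas phase. With B3LYP-D3(BJ)/def2-SVP as the reference, ωB97X-D/def2-TZVP//B3LYP-D3(BJ)/def2-SVP gives a barrier, counted from the separated molecules, that is 8.0 kcal/mol higher, in electronic energy in the gas phase.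

Two further levels carry the basis set of that last one, each with a functional of its own. With B3LYP-D3(BJ)/def2-SVP as the reference, ωB97M-V/def2-TZVP//B3LYP-D3(BJ)/def2-SVP gives a barrier, counted from the separated molecules, that is 6.1 kcal/mol higher, in electronic energy in the gas phase. With B3LYP-D3(BJ)/def2-SVP as the reference, M06-2X/def2-TZVP//B3LYP-D3(BJ)/def2-SVP gives a barrier, counted from the separated molecules, that is 8.1 kcal/mol higher, in electronic energy in the gas phase.

And the barriers themselves, level by level? The geometry's own level opens the series with a barrier that comes to 11.1 kcal/mol in electronic energy above the separated molecules at B3LYP-D3(BJ)/def2-SVP in the gas phase. Then the calculation has a barrier that comes to 16.7 kcal/mol in electronic energy above the separated molecules at B3LYP/6-31G(d)//B3LYP-D3(BJ)/def2-SVP in the gas phase. The pair with the shared functional gives a barrier that comes to 14.8 kcal/mol in electronic energy above the separated molecules at ωB97X-D/def2-SVP//B3LYP-D3(BJ)/def2-SVP in the gas phase and a barrier that comes to 19.1 kcal/mol in electronic energy above the separated molecules at ωB97X-D/def2-TZVP//B3LYP-D3(BJ)/def2-SVP in the gas phase. The last two levels give a barrier that comes to 17.2 kcal/mol in electronic energy above the separated molecules at ωB97M-V/def2-TZVP//B3LYP-D3(BJ)/def2-SVP in the gas phase and a barrier that comes to 19.2 kcal/mol in electronic energy above the separated molecules at M06-2X/def2-TZVP//B3LYP-D3(BJ)/def2-SVP in the gas phase.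

What lies between the two sides of the drawn reaction, from the separate reactants to the relaxed product with its closed ring? Taking the levels in the same order, the series opens with a reaction energy of -78.8 kcal/mol in electronic energy between the separate, relaxed molecules of the two sides at B3LYP-D3(BJ)/def2-SVP in the gas phase and a reaction energy of -73.9 kcal/mol in electronic energy between the separate, relaxed molecules of the two sides at B3LYP/6-31G(d)//B3LYP-D3(BJ)/def2-SVP in the gas phase. The shared functional gives a reaction energy of -85.4 kcal/mol in electronic energy between the separate, relaxed molecules of the two sides at ωB97X-D/def2-SVP//B3LYP-D3(BJ)/def2-SVP in the gas phase and a reaction energy of -76.3 kcal/mol in electronic energy between the separate, relaxed molecules of the two sides at ωB97X-D/def2-TZVP//B3LYP-D3(BJ)/def2-SVP in the gas phase. The series closes with a reaction energy of -77.3 kcal/mol in electronic energy between the separate, relaxed molecules of the two sides at ωB97M-V/def2-TZVP//B3LYP-D3(BJ)/def2-SVP in the gas phase and a reaction energy of -74.4 kcal/mol in electronic energy between the separate, relaxed molecules of the two sides at M06-2X/def2-TZVP//B3LYP-D3(BJ)/def2-SVP in the gas phase.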